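Student: How do I work out which bond is further formed at the saddle point of this four-ring closure, and how high the barrier stands?

Here is the problem as it is set. Consider the reaction `C/[CH:2]=[CH:4]\N.N=[C:3]=[O:5]>>[H]/N=[C:3]1/[O:5][CH:2](C)[CH:4]1N`. What follows is electronic energy at B3LYP-D3/TZVP in the gas phase wherever nothing else is named, with each barrier counted from the separate reactants, each as the data set optimised it on its own. The energies are the RGD1 data set's own, at B3LYP-D3/TZVP; the set assigned the saddle point to this reaction with a trained classifier and reports no path followed from it at a DFT level; bond orders and charges are ours, at B3LYP-D3(BJ)/def2-SVP on the data set's geometries. What is the barrier, and what are the lengths of the two forming bonds at the transition state?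

Begin with the structures. One reactant is `C/[CH:2]=[CH:4]\N`, an alkene whose two olefinic carbons are C2 and C4. C2 bears the methyl group and C4 bears the amino group. The other reactant is `N=[C:3]=[O:5]`, in which C3 is doubly bonded both to O5 and to a nitrogen. In the product `[H]/N=[C:3]1/[O:5][CH:2](C)[CH:4]1N` the four labelled atoms make up a ring. C4-C3 forms and C2-O5 forms. C4-C2 drops to a single bond, and C3-O5 drops to a single bond. The nitrogen on C3 remains outside the ring as an imine. The reacting atoms at the transition state therefore form a ring of four.

Now the questions a solver must settle: how high is the barrier, and which of the two new bonds is further formed?

On the barrier, the forecaster reasoned that a thermal four-ring closure onto a carbon-oxygen double bond should be hard. The forecaster argued that the amino group should make C2 the nucleophilic carbon and that C3 should be the electrophilic centre. It reasoned that the pairing set here could exploit neither polarity, so the barrier was expected to be that of a difficult thermal cycloaddition.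

The calculation gives a barrier of 54.8 kcal/mol in electronic energy at B3LYP-D3/TZVP in the gas phase (above the separate reactants, each as the data set optimised it on its own). On the height of the barrier, the blind forecast of 38.0 kcal/mol for the barrier in electronic energy at B3LYP-D3/TZVP in the gas phase (above the separate reactants, each as the data set optimised it on its own) came out 16.8 kcal/mol too low. For the energy balance of the two sides the calculation gives a reaction energy of 11.1 kcal/mol in electronic energy at B3LYP-D3/TZVP in the gas phase (between the molecules of the two sides, each as the data set optimised it on its own). For the back reaction it gives a reverse barrier of 43.8 kcal/mol in electronic energy at B3LYP-D3/TZVP in the gas phase (above the product as the data set optimised it on its own).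

On the two new bonds, the forecaster reasoned that bonding of O5 to C2 would leave positive character on C4. It thought that the amino nitrogen could stabilise such a charge there. The forecaster held that the other arrangement would put the charge on the methyl-bearing C2, where no such help was expected. The forecaster concluded that the carbon-oxygen contact should be the tighter of the two and that the carbon-carbon contact should be the looser.

At the geometry of the calculation one finds C4-C3 at 1.79 Å and C2-O5 at 2.16 Å at the transition state. For the carbon-carbon contact, the forecast of 2.25 Å for C4-C3 came out 0.46 Å too long. For the carbon-oxygen contact, the forecast of 1.98 Å for C2-O5 came out 0.18 Å too short.

Lengths of bonds between different elements are awkward to set side by side, and bond orders help here. A word on definitions: bond orders are Wiberg bond orders in the IAO basis and charges are IAO charges, at B3LYP-D3(BJ)/def2-SVP on the data set's geometries. On the comparison, the bond order of C4-C3 at the transition state, 0.57, is larger than that of C2-O5, 0.20. On how far each has come: C4-C3 has made 60% of its change in bond order at the transition state, and C2-O5 has made 22% of its change in bond order. For the other two bonds of the ring the calculation gives a bond order of 1.21 for C4-C2 and a bond order of 1.46 for C3-O5. The charges on the alkene carbons are -0.13 e on C4 and 0.12 e on C2. As for the position of the transition state, the saddle point is central.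

In short: a barrier of 54.8 kcal/mol in electronic energy at B3LYP-D3/TZVP in the gas phase (above the separate reactants, each as the data set optimised it on its own); C4-C3 at 1.79 Å and C2-O5 at 2.16 Å at the transition state.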